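`[N-:7]=[N+:8]=[O:9].COC(C[C:1]#[CH:2])OC`

The bonds I have to make are O9-C2 and N7-C1, and the drawing shows none that breaks outright: `[N-:7]=[N+:8]=[O:9].COC(C[C:1]#[CH:2])OC>>COC(C[c:1]1[n:7][n:8][o:9][cH:2]1)OC`. As drawn, from left to right, this step is a 1,3-dipolar cycloaddition of nitrous oxide to an alkyne. On the left stands a three-atom chain, nitrous oxide, `[N-:7]=[N+:8]=[O:9]`, with N7 at one end bearing a formal negative charge, N8 in the middle bearing a formal positive charge, and O9 at the other end, joined by two double bonds as drawn. Its partner is `[CH:2]#[C:1]CC(OC)OC`, a terminal alkyne with a triple bond between C1 and C2. C2 bears one hydrogen. C1 bears a methylene group, and that group leads on to a carbon carrying one hydrogen and two methoxy groups, a dimethyl acetal. On the right stands a single molecule, `COC(C[c:1]1[cH:2][o:9][n:8][n:7]1)OC`, whose five-membered ring runs O9, N8, N7, C1, C2 and back to O9. The formal charges of N7 and N8 are gone from this drawing. The triple bond C2-C1 and the double bonds O9-N8 and N8-N7 of the left side are now bonds of the ring. N7 and O9 carry nothing beyond their ring bonds. The comparison is of electronic energies in the gas phase; a reaction energy is the difference between the separate, relaxed molecules of the two sides; the two levels differ in how the energy is computed, not in the structures: the geometries are those of B3LYP-D3(BJ)/def2-SVP. This step's reaction energy reads -43.3 kcal/mol at M06-2X/def2-TZVP and -46.5 kcal/mol at ωB97M-V/def2-TZVP: the reaction energy shifts by -3.2 kcal/mol. For this class (119 counted steps), shifts run from -3.9 kcal/mol to -3.0 kcal/mol in eight cases of ten, with a median of -3.3 kcal/mol; among those counted, this step lies inside that span. On a further step of the class, take 3.3 kcal/mol off the value at M06-2X/def2-TZVP, and the result estimates that step's reaction energy at ωB97M-V/def2-TZVP; 0.6 kcal/mol is the margin, as far as that span reaches from the median; what the margin covers is the shift's spread among the counted steps, not the error of either level. This step by the rule: -43.3 kcal/mol less 3.3 kcal/mol comes to -46.6 kcal/mol, against -46.5 kcal/mol at ωB97M-V/def2-TZVP, 0.1 kcal/mol away, inside the margin; if the 3.3 kcal/mol is left out, the gap comes to 3.2 kcal/mol.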